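`CC[N+:4]([BH-:7](C)C)=[C:6](C)C>>CC[N:4]([B:7](C)C)[CH:6](C)C`

`C[BH-:7](C)[N+:4](C(F)F)=[C:6](C)C>>C[B:7](C)[N:4](C(F)F)[CH:6](C)C`

The pair shown is made of two reactions of a single class: from left to right as drawn, a hydride shift from boron to carbon in the Lewis adduct of a borane and an imine each time.

What the ethyl member and the difluoromethyl member share is their reacting frame: H7, N4, C6 and B7 hold the same places in both. The left-hand side of each reaction is one molecule with a formal positive charge on N4 and a formal negative charge on B7. In that molecule N4 is bonded to B7 and doubly bonded to C6, and H7 is attached to B7. The right-hand side of each is again one molecule, now drawn with no formal charges. Between the two sides, H7-C6 forms, B7-H7 breaks, and C6-N4 drops to a single bond. One group differs between the two members, and it is the substituent on N4: an ethyl group in the ethyl member, a difluoromethyl group in the difluoromethyl member. On both sides of each reaction, this group is attached directly to N4, an atom whose bond to C6 changes. C6 and B7 are each one atom away from the group, across N4. The two fluorine atoms of the difluoromethyl group stand on its carbon, which is the atom bonded to N4.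

In the solvent model no structure is relaxed again: reactants and products stand as optimised in the gas phase; the reaction energies compared are electronic ones, from the single level B3LYP-D3(BJ)/def2-SVP; one definition serves both members: right-hand side less left-hand side, taken between the reactant and the product, each at its lowest located minimum; lower means more negative or less positive, and a lower member is named only where the two differ by more than 1.0 kcal/mol.

In the gas phase, -29.6 kcal/mol is computed as the reaction energy of the ethyl member, -36.3 kcal/mol as that of the difluoromethyl member; the difluoromethyl member's reaction energy is the lower of the two, by 6.7 kcal/mol.

For the reaction energy in a conductor-like polarizable continuum model of acetonitrile the calculation returns -24.1 kcal/mol for the ethyl member and -32.4 kcal/mol for the difluoromethyl member: a difference of 8.3 kcal/mol, and the difluoromethyl member lies lower.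

The difference, the difluoromethyl member's reaction energy less the ethyl member's, is itself a reaction energy: that of a formal exchange, the difluoromethyl member's reaction run forwards and the ethyl member's run backwards.

The step from the gas phase to the conductor-like model of acetonitrile changes the reaction energy of the ethyl member by +5.5 kcal/mol and that of the difluoromethyl member by +3.9 kcal/mol; that takes the difference from -6.7 kcal/mol to -8.3 kcal/mol: a change of 1.6 kcal/mol.

Within the class (115 counted pairs from 80 reactions), the median sizes are 5.5 kcal/mol for the shift of a reaction energy and 0.6 kcal/mol for the change of a difference; in eight pairs out of ten the change stays at 1.0 kcal/mol or less; 79 pairs can be ranked in the gas phase, and in the conductor-like model of acetonitrile the ranking is unchanged in 69, reversed in none and lost, as too close, in 10; this pair is part of that count.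

If the pair is a new one of this class, take the difference in the conductor-like model of acetonitrile to be its value in the gas phase: within 1.0 kcal/mol of that value eight times out of ten; the ranking is kept in 69 of 79 ranked pairs; one reaction energy alone shifts by 5.5 kcal/mol in the median, at least double the 0.6 kcal/mol of a difference; the 1.0 kcal/mol reflects how the differences scatter, not how accurate the continuum model is.

For this pair the rule is off by 1.6 kcal/mol, a miss outside the 1.0 kcal/mol that covers eight pairs in ten; the difluoromethyl member stays the lower member, in the gas phase and in the conductor-like model of acetonitrile.

How often such an estimate holds was counted on some computed cases of the class; for further cases it may hold less often.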